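`CO[C:4]1=[C:9](F)[CH2:5][S:3](=O)(=O)[CH2:7]1`

Notes to self on this one. Ring carbon C4 carries a methoxy group and its double-bond partner C9 carries a fluorine. The methylene carbons C5 and C7 each sit next to S3, which holds two oxo oxygens. As drawn, the reaction is `CO[C:4]1=[C:9](F)[CH2:5][S:3](=O)(=O)[CH2:7]1>>CO[C:4]([C:9](F)=[CH2:5])=[CH2:7].O=[S:3]=O`. The step drawn here, read from left to right, is a cheletropic loss of sulfur dioxide from a 3-sulfolene to a diene. The reactant `CO[C:4]1=[C:9](F)[CH2:5][S:3](=O)(=O)[CH2:7]1` is a ring of five atoms, with S3 the one atom in it that is not carbon. C5 is bonded to C9 and C7 is bonded to C4. C5-S3 breaks and C7-S3 breaks, which frees S3 with its two oxygens as sulfur dioxide, `O=S=O`. No new bond joins atoms that were apart in the reactant. C5-C9 rises to a double bond. C4-C7 rises to a double bond. C9-C4 drops to a single bond. The diene `[CH2:5]=[C:9](F)[C:4](=[CH2:7])OC` is open-chain: C5 and C7 are now its two methylene ends, and the fluorine-bearing C9 and the methoxy-bearing C4 are joined in the middle. Counted from the reactant at its lowest located minimum: electronic energies, gas phase, geometries from B3LYP-D3(BJ)/def2-SVP throughout. Between B3LYP-D3(BJ)/def2-SVP and B3LYP-D3(BJ)/def2-TZVP this step's barrier moves by +4.5 kcal/mol: from 19.5 kcal/mol to 24.0 kcal/mol. Over 488 steps of the class, computed alike, that change has a median of +5.2 kcal/mol; its middle eight tenths run from +3.7 kcal/mol to +6.3 kcal/mol: this step lies inside that span. For a next step of this class computed alike: add the class's median to the barrier at B3LYP-D3(BJ)/def2-SVP and allow for 1.5 kcal/mol: in eight of ten or more of these steps the sum lay that near the barrier at B3LYP-D3(BJ)/def2-TZVP. This step's own barriers, 19.5 kcal/mol at B3LYP-D3(BJ)/def2-SVP and 24.0 kcal/mol at B3LYP-D3(BJ)/def2-TZVP, differ by 4.5 kcal/mol; the sum with the median, 24.7 kcal/mol, is 0.7 kcal/mol off, within the allowance. This step is itself among the 488 steps counted. With the geometries unchanged, a better level, ωB97M-V/def2-TZVP, gives this step a barrier of 32.4 kcal/mol.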